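I start with what the forecaster could see: the structures, the bonds that change, the level and the medium. It could see no number of the calculation. I look at the same drawing.

`CC(=O)OCC[S:4]C.C1C[CH:3]([Br:5])C1>>CC(=O)OCC[S@@+:4](C)[CH:3]1CCC1.[Br-:5]`

As drawn, from left to right, this step is a bimolecular alkylation of a sulfide by an alkyl halide to a sulfonium salt. Partner A is `C[S:4]CCOC(C)=O`, which bears S4, and partner B is `[Br:5][CH:3]1CCC1`, which bears C3 and Br5.

I read the structures. S4 carries a methyl group and a chain that leads to the ester group. The ring in partner B has four carbons. C3 is the ring carbon that bears Br5. S4-C3 forms. C3-Br5 breaks. On the right, S4 bears a positive formal charge and Br5 stands alone as an anion. Both partners on the left are neutral.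

Now the forecaster's reasoning. The forecaster pictured the sulfur attacking C3 from the side opposite Br5. It reasoned that a thioether sulfur should be a moderately good nucleophile. It thought the ester oxygen would pull a little electron density away from the sulfur. It expected a secondary ring carbon to be a demanding site. The forecaster argued that the small ring would resist the flattening at C3. It expected the two ring methylene groups to get in the way of the backside approach. The forecaster concluded that the barrier would lie above that of a simple primary substitution.

The lengths came next. The forecaster expected C3-Br5 to be stretched beyond its normal length at the saddle point. It expected S4-C3 to be still longer there than in the sulfonium product. It assumed that bond making and bond breaking would have progressed to a similar extent. The forecaster concluded that the transition state would be central.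

I have those guesses in front of me. Now I open the calculation, and I begin with the shape of the path. The path has a single stage.

Energies need a convention, so I fix that now. Barriers are counted from the complex of the two partners; unless something else is named they are given in free energy (harmonic, 1 M), in a conductor-like polarizable continuum model of acetonitrile, at ωB97M-V/def2-TZVP//B3LYP-D3(BJ)/ma-def2-SVP (with p functions on hydrogen); the geometries were optimised in that medium too.

I take the climb apart into its components. The 0.7 kcal/mol of electronic energy to distort partner A, the 26.2 kcal/mol of electronic energy to distort partner B and the electronic interaction energy of -12.4 kcal/mol between them add up to the barrier of 14.5 kcal/mol in electronic energy above the separated molecules at B3LYP-D3(BJ)/ma-def2-SVP (with p functions on hydrogen) in a conductor-like polarizable continuum model of acetonitrile.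

Next I turn to free energy. The calculation arrives at a barrier in free energy (harmonic, 1 M) above the complex of the two partners at ωB97M-V/def2-TZVP//B3LYP-D3(BJ)/ma-def2-SVP (with p functions on hydrogen) in a conductor-like polarizable continuum model of acetonitrile that comes to 27.2 kcal/mol. The blind forecast of 29.0 kcal/mol for the barrier in free energy (harmonic, 1 M) above the complex of the two partners at ωB97M-V/def2-TZVP//B3LYP-D3(BJ)/ma-def2-SVP (with p functions on hydrogen) in a conductor-like polarizable continuum model of acetonitrile was 1.8 kcal/mol too high, which counts as a hit.

The far side of the saddle comes next. The step ends with a reaction energy in free energy (harmonic, 1 M) between the minima at the two ends of the path at ωB97M-V/def2-TZVP//B3LYP-D3(BJ)/ma-def2-SVP (with p functions on hydrogen) in a conductor-like polarizable continuum model of acetonitrile that comes to -5.4 kcal/mol.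

Now the geometry. I take the breaking bond. The path opens with C3-Br5 at 1.99 Å at the reactant end of the path, and the saddle geometry has C3-Br5 at 2.71 Å at the transition state. The forecast of 2.50 Å for C3-Br5 was 0.21 Å too short.

I move to the new bond. The optimised saddle structure has S4-C3 at 2.65 Å. The forecast of 2.35 Å for S4-C3 was 0.30 Å too short. The product has S4-C3 at 1.82 Å at the product end of the path.

What about the line of attack? S4, C3 and Br5 make an angle S4-C3-Br5 of 152° at the transition state.

Charges and bond orders need their definitions. Bond orders are Wiberg bond orders in the IAO basis and charges are IAO charges, at B3LYP-D3(BJ)/ma-def2-SVP (with p functions on hydrogen).

I follow the leaving atom. Br5 carries a charge of -0.16 e on Br5 at the reactant end of the path, and then a charge of -0.72 e on Br5 at the transition state. I do the same for the attacking atom. S4 carries a charge of 0.04 e on S4 at the reactant end of the path, and then a charge of 0.21 e on S4 at the transition state.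

Now the bond orders. The saddle point shows S4-C3 with a bond order of 0.30 and C3-Br5 with a bond order of 0.34.

How far has each bond come? S4-C3 stands at 32% of its change in bond order. C3-Br5 stands at 64% of its change in bond order. Bond breaking has thus come further than bond making, whereas the forecaster had assumed similar progress.

And the step as a whole? The two forming and breaking bonds have made 48% of their change in bond order on average. The blind forecast that the transition state would be central holds: the transition state is central.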